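Which bonds have to be made and broken, and between which labelled atoms, when `COC(=O)c1ccc([C:2]#[N+:5][CH-:7]/[CH:6]=[N:4]/C)cc1>>COC(=O)c1ccc(-[c:2]2[n:4](C)[cH:6][cH:7][n:5]2)cc1` is read from left to right? The step drawn here, read from left to right, is a ring closure of a C-imidoyl nitrile ylide to an imidazole.

The one bond that has to be made is C2-N4, and it closes the ring. No bond has to be broken outright: no pair of atoms joined on the left stands apart on the right. The other changes are changes of bond multiplicity.

The reactant is an open chain with the atom sequence C2, N5, C7, C6, N4. The ylide part is C2, N5 and C7, and the imidoyl part is C6 and N4, attached at C7. C2 is joined to N5 by a triple bond and carries a benzene ring, which bears a methyl ester group para to C2. N5 has the formal positive charge and C7 the formal negative charge. C7 and C6 bear one hydrogen each. N4 is joined to C6 by a double bond and carries a methyl group.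

The product is a five-membered ring of three carbons and two nitrogens, and it has no formal charges. With its ring drawn in alternating bonds, C2-N5 is a double bond, C7-C6 rises to a double bond, and C6-N4 drops to a single bond. C2 stands between N4 and N5. N4 has three carbon neighbours: C2, C6 and the methyl carbon.

Each reaction energy is taken between the reactant and the product, each at its lowest located minimum; all energies are electronic energies in the gas phase; both levels are run on one set of geometries, from B3LYP-D3(BJ)/def2-SVP.

For this step the calculation gives a reaction energy of -64.0 kcal/mol at M06-2X/def2-TZVP and of -67.4 kcal/mol at ωB97M-V/def2-TZVP; that is a shift of -3.4 kcal/mol.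

Over 77 counted steps of this class, the median shift is -1.7 kcal/mol and eight of ten fall between -2.6 kcal/mol and -1.3 kcal/mol; this step, one of those counted, lies under that span.

For a further step in this class, the reaction energy at ωB97M-V/def2-TZVP is estimated as the one at M06-2X/def2-TZVP less 1.7 kcal/mol, usually to within 0.9 kcal/mol, as far as that span reaches from the median; the margin tells how well the one level can stand in for the other in this class, not how accurate either is; 0.9 kcal/mol of margin on a median of 1.7 kcal/mol is more than half: what carries to a further step is the direction of the shift more than its size.

This step by the rule: -64.0 kcal/mol less 1.7 kcal/mol comes to -65.7 kcal/mol; the value computed at ωB97M-V/def2-TZVP is -67.4 kcal/mol; the two values lie 1.7 kcal/mol apart, outside the margin; the rule aside, 3.4 kcal/mol separates the value at M06-2X/def2-TZVP from the value at ωB97M-V/def2-TZVP.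

How often such an estimate holds was counted on some computed cases of the class; for further cases it may hold less often.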